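`C[SiH:3](C)[C:2](c1ncco1)=[O:7]`

Two bonds are your business here, Si3-O7 and Si3-C2, and you see both in the reaction as drawn: `C[SiH:3](C)[C:2](c1ncco1)=[O:7]>>C[SiH:3](C)[O:7][C:2]c1ncco1`. On the left, Si3 is bonded to C2, and C2 is doubly bonded to O7. On the right, Si3 sits on O7. So Si3-O7 forms, Si3-C2 breaks, and in the drawing C2-O7 drops to a single bond. What stays in place? Si3 keeps its two methyl groups and its hydrogen, and C2 stays on the five-membered ring, which holds one nitrogen and one oxygen. And what is C2 left with? Two neighbours in the drawing, O7 and the ring carbon. As drawn, from left to right, this step is a 1,2-shift of silicon from carbon to oxygen in an acylsilane.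

What do you have to work with? The saddle point and the minima on both sides were optimised at B3LYP-D3(BJ)/def2-SVP, in gas phase. Each of the three other levels is a single point on those geometries. That leaves you some open questions. How high is the barrier at each level? What does a change of basis set do to the number? What does a change of functional do? Barriers are counted from the reactant at its lowest located minimum; unless something else is named they are given in electronic energy, in the gas phase, at B3LYP-D3(BJ)/def2-SVP.

Begin with the level that keeps the functional name and carries another basis set: from B3LYP-D3(BJ)/def2-SVP to B3LYP-D3(BJ)/def2-TZVP//B3LYP-D3(BJ)/def2-SVP the barrier, counted from the reactant at its lowest located minimum, falls by 3.7 kcal/mol; both barriers are in electronic energy in the gas phase. What about the level with the other functional name? From B3LYP-D3(BJ)/def2-SVP to ωB97X-D/6-311+G(d,p)//B3LYP-D3(BJ)/def2-SVP the barrier, counted from the reactant at its lowest located minimum, moves by 0.3 kcal/mol, which counts as about the same; both barriers are in electronic energy in the gas phase. And the one that keeps this second functional name and has another basis set? From B3LYP-D3(BJ)/def2-SVP to ωB97X-D/def2-TZVP//B3LYP-D3(BJ)/def2-SVP the barrier, counted from the reactant at its lowest located minimum, falls by 3.6 kcal/mol; both barriers are in electronic energy in the gas phase.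

Now you want the barriers themselves, in the same order of levels. You start from the level of the geometry, where the calculation finds a 38.7 kcal/mol barrier at B3LYP-D3(BJ)/def2-SVP in the gas phase, in electronic energy, above the reactant at its lowest located minimum. The next level gives this saddle point a 35.0 kcal/mol barrier at B3LYP-D3(BJ)/def2-TZVP//B3LYP-D3(BJ)/def2-SVP in the gas phase, in electronic energy, above the reactant at its lowest located minimum. Then comes a 39.0 kcal/mol barrier at ωB97X-D/6-311+G(d,p)//B3LYP-D3(BJ)/def2-SVP in the gas phase, in electronic energy, above the reactant at its lowest located minimum. The last of the four assigns it a 35.1 kcal/mol barrier at ωB97X-D/def2-TZVP//B3LYP-D3(BJ)/def2-SVP in the gas phase, in electronic energy, above the reactant at its lowest located minimum.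

What about the product, with C2 and its two neighbours? Each level also has a number for that end of the path. Again you start from the level of the geometry, with a reaction energy of 31.5 kcal/mol at B3LYP-D3(BJ)/def2-SVP in the gas phase, in electronic energy, between the reactant and the product, each at its lowest located minimum. The second level has a reaction energy of 27.8 kcal/mol at B3LYP-D3(BJ)/def2-TZVP//B3LYP-D3(BJ)/def2-SVP in the gas phase, in electronic energy, between the reactant and the product, each at its lowest located minimum. The third has a reaction energy of 31.5 kcal/mol at ωB97X-D/6-311+G(d,p)//B3LYP-D3(BJ)/def2-SVP in the gas phase, in electronic energy, between the reactant and the product, each at its lowest located minimum. The fourth closes the series with a reaction energy of 28.9 kcal/mol at ωB97X-D/def2-TZVP//B3LYP-D3(BJ)/def2-SVP in the gas phase, in electronic energy, between the reactant and the product, each at its lowest located minimum.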